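I start with what is drawn. The first partner is `[OH:3][CH3:1]`: C1 carries the hydroxyl oxygen O3, O3 carries H3, and H1 is one of the hydrogens on C1. The second partner is `C=C[N:9]=[CH2:5]`: N9 is doubly bonded to the methylene carbon C5, and a vinyl group sits on N9. The products are `C=O` and `C=CNC`.

Now I list the bonds. C1-H1 breaks. O3-H3 breaks. H1-C5 forms. H3-N9 forms. C1-O3 rises to a double bond. C5-N9 drops to a single bond. I count the reacting atoms: O3, H3, N9, C5, H1, C1. They make a ring of six atoms at the transition state.

What would one expect from the drawing alone? The forecaster reasoned that the oxygen-bound hydrogen is light and cheap to move, so that its transfer to nitrogen would run ahead of the transfer from carbon to carbon. It therefore expected a path with two recognizable stages around a single saddle point. The forecaster thought that the old bond to H1 would already lengthen while the new one had yet to build up, so the breaking should come before the forming. The forecaster judged the step to cost energy overall, and it concluded that the transition state would be late. The forecaster also held that a neutral double hydrogen transfer with no metal and no base should carry a high barrier.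

Now I follow the path. I fix the conventions. On the energies: energies are given in electronic energy at B3LYP-D3(BJ)/def2-SVP in the gas phase, unless something else is named, and a barrier is counted from the complex of the two partners. On the bonds: by bond order is meant the Wiberg bond order in the IAO basis, by charge the IAO charge.

I look at the reactant end of the stretch and ask where the two hydrogens stand there. The calculation gives that at 2% of the stretch of the path in which the bonds change the electronic energy at B3LYP-D3(BJ)/def2-SVP in the gas phase is 9.2 kcal/mol above the complex of the two partners, with H1-C5 at 1.95 Å (bond order 0.05), H3-N9 at 1.68 Å (0.12), C1-H1 at 1.10 Å (0.90), O3-H3 at 0.98 Å (0.75).

Next I want the top. How high is it? The calculation gives a 27.5 kcal/mol barrier in electronic energy above the complex of the two partners at B3LYP-D3(BJ)/def2-SVP in the gas phase. On the same geometry it gives a 34.9 kcal/mol barrier in electronic energy above the complex of the two partners at ωB97M-V/def2-TZVP//B3LYP-D3(BJ)/def2-SVP in the gas phase. On the height: the blind forecast of 33.0 kcal/mol for the barrier in electronic energy above the complex of the two partners at B3LYP-D3(BJ)/def2-SVP in the gas phase came out 5.5 kcal/mol too high.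

Where does the top lie on the stretch? In the calculation, the transition state comes at 50% of the stretch of the path in which the bonds change. On the position: the blind forecast that the transition state would be late does not hold: judged by how far the bond changes have come, the transition state is central.

What do the four bonds to hydrogen show at that point? For the pair on H3, O3-H3 and H3-N9 are about equally far along at the transition state. For the pair on H1, at the transition state, C1-H1 and H1-C5 are about equally far along. Across the two pairs, O3-H3 is further along than H1-C5 at the transition state.

On the sequence for H1: the blind forecast that C1-H1 would change before H1-C5 along the path stays open: the calculation does not settle it. On the shape of the path: the forecast that the path would run in two stages does not hold: the path runs in one stage.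

I finish at the product end and ask where H1 and H3 now sit. The calculation gives that at 99% of the stretch of the path in which the bonds change the electronic energy at B3LYP-D3(BJ)/def2-SVP in the gas phase is 5.7 kcal/mol above the complex of the two partners, with H1-C5 at 1.13 Å (bond order 0.87), H3-N9 at 1.02 Å (0.84), C1-H1 at 1.88 Å (0.07), O3-H3 at 1.78 Å (0.06).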